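`CC(=O)[CH:6]=[N+:9]=[N-:4].C[C:7]#[C:3]c1ccccn1`

The diazo carbon C6 of `CC(=O)[CH:6]=[N+:9]=[N-:4]` carries one hydrogen and an acetyl group, whose carbonyl carbon is bonded directly to it. C6 is bonded to N9, and N9 to the terminal N4. In `C[C:7]#[C:3]c1ccccn1` the alkyne carbon C3 bears a pyridyl ring, attached through the ring carbon next to the ring nitrogen, while the alkyne carbon C7 bears a methyl group. The reaction as drawn is `CC(=O)[CH:6]=[N+:9]=[N-:4].C[C:7]#[C:3]c1ccccn1>>CC(=O)[C@H:6]1[N:9]=[N:4][C:7](C)=[C:3]1c1ccccn1`. As drawn, from left to right, this step is a 1,3-dipolar cycloaddition of a diazo compound to an alkyne. The new bonds are C6-C3 and N4-C7, and the reacting atoms form a ring of five atoms at the transition state, where the acetyl carbonyl group is s-trans to the reacting C6-N9 double bond.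

From these structures one would expect the acetyl group to make the diazo compound less reactive than an unsubstituted one. The forecaster expected the s-trans arrangement to carry a further penalty. The forecaster reasoned that both effects would push the barrier upward. For the reaction energy, the forecaster reasoned that two pi bonds would be traded for two new sigma bonds. It thought that these strong sigma bonds would offset the lost stabilisation of the diazo group and the cost of the ring. It concluded that the step would run downhill.

The setting, unless another is named: electronic energy, ωB97M-V/def2-TZVP//B3LYP-D3(BJ)/def2-SVP, the gas phase, with a barrier measured from the separated molecules. The calculation arrives at an 18.0 kcal/mol barrier at ωB97M-V/def2-TZVP//B3LYP-D3(BJ)/def2-SVP in the gas phase, in electronic energy, above the separated molecules. The blind forecast of 17.0 kcal/mol for the barrier in electronic energy above the separated molecules at ωB97M-V/def2-TZVP//B3LYP-D3(BJ)/def2-SVP in the gas phase was 1.0 kcal/mol too low, which counts as a hit.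

The two partners also form a complex, a minimum of its own at the reactant end of the path. From that minimum the saddle point shows a 24.8 kcal/mol barrier at ωB97M-V/def2-TZVP//B3LYP-D3(BJ)/def2-SVP in the gas phase, in electronic energy, above the complex of the two partners. Counted from the complex of the two partners the barrier in electronic energy at B3LYP-D3(BJ)/def2-SVP in the gas phase is 11.1 kcal/mol higher than counted from the separated molecules. The depth of the complex is no sharp number here: in a double-zeta basis close partners borrow each other's basis functions, and that lowers both the complex and the transition state by a few kcal/mol against the separated molecules.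

The next variable is the level of theory. The barrier in electronic energy above the separated molecules in the gas phase, always with the saddle point and the minima on both sides as optimised at B3LYP-D3(BJ)/def2-SVP, comes to 13.9 kcal/mol at B3LYP-D3(BJ)/def2-SVP, 17.7 kcal/mol at M06-2X/6-311+G(d,p), 16.4 kcal/mol at M06-2X/6-31G(d), 21.2 kcal/mol at ωB97X-D/def2-TZVP and 18.0 kcal/mol at ωB97M-V/def2-TZVP. Read singly against the geometry's own level, going from B3LYP-D3(BJ)/def2-SVP to M06-2X/6-31G(d)//B3LYP-D3(BJ)/def2-SVP, in electronic energy in the gas phase, raises the barrier, counted from the separated molecules, by 2.5 kcal/mol. Likewise, going from B3LYP-D3(BJ)/def2-SVP to M06-2X/6-311+G(d,p)//B3LYP-D3(BJ)/def2-SVP, in electronic energy in the gas phase, raises the barrier, counted from the separated molecules, by 3.8 kcal/mol. In the same way, going from B3LYP-D3(BJ)/def2-SVP to ωB97X-D/def2-TZVP//B3LYP-D3(BJ)/def2-SVP, in electronic energy in the gas phase, raises the barrier, counted from the separated molecules, by 7.3 kcal/mol.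

The path ends in a -44.3 kcal/mol reaction energy at ωB97M-V/def2-TZVP//B3LYP-D3(BJ)/def2-SVP in the gas phase, in electronic energy, between the minima at the two ends of the path. The geometry's own level has a -37.6 kcal/mol reaction energy at B3LYP-D3(BJ)/def2-SVP in the gas phase, in electronic energy, between the minima at the two ends of the path. The step also shows a -51.8 kcal/mol reaction energy at ωB97M-V/def2-TZVP//B3LYP-D3(BJ)/def2-SVP in the gas phase, in electronic energy, between the separate, relaxed molecules of the two sides. The blind forecast of -36.0 kcal/mol for the reaction energy in electronic energy between the separate, relaxed molecules of the two sides at ωB97M-V/def2-TZVP//B3LYP-D3(BJ)/def2-SVP in the gas phase was 15.8 kcal/mol too high.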